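How high is the barrier of `O=[C:3]=[CH:5]Br.CC[CH:8]=[O:9]>>CC[C@@H:8]1[C@@H:5](Br)[C:3](=O)[O:9]1`, and how far does that number differ with the surroundings?

Let us start with the bonds, read off the arrow. C5-C8 forms: it joins the bromine-bearing carbon of the ketene to the aldehyde carbon. C3-O9 forms: it joins the central carbon of the ketene to the aldehyde oxygen. No bond breaks outright. Two double bonds give way instead: C5-C3 drops to a single bond, and C8-O9 drops to a single bond.

Now go round the four atoms one at a time, and the count of bonds comes out even. C3 has two double bonds in the ketene, one to C5 and one to its outer oxygen. The double bond to the outer oxygen stays as it is, so in the product C3 is a carbonyl carbon with C5 and O9 as its other neighbours. C5 carries bromine and one hydrogen on both sides of the arrow, and in the product it is bonded to C3 and C8 by single bonds. C8 carries the ethyl group and one hydrogen on both sides, and in the product it is bonded to C5 and O9 by single bonds. O9 has one neighbour in the aldehyde, C8, and two in the product, C8 and C3.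

Each partner thus brings two atoms to the change: C3 and C5 from the ketene, C8 and O9 from the aldehyde. Follow the chain C3, C5, C8, O9 and back to C3, and you have a four-membered ring with three carbons and one oxygen. The carbonyl at C3 and the ring oxygen O9 make up an ester link inside that ring, so the product is a lactone. C5 and C8 each end with four different groups, and the product is drawn as one stereoisomer with both centres defined. The ethyl group, the bromine and the two hydrogens on C5 and C8 keep their bonds from one side of the arrow to the other.

The drawing stops at connectivity. The height of the barrier for these bond changes comes from the calculation.

No structure was relaxed in a solvent: each number there rests on single points at the gas-phase geometries and is set against the gas phase; energies are electronic, at B3LYP-D3(BJ)/def2-SVP, the barrier counted from the complex of the two partners; 0.5 kcal/mol or less counts as about the same.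

The calculation gives this step a barrier of 20.3 kcal/mol in the gas phase.

For acetonitrile, the conductor-like model lowers the barrier by 2.9 kcal/mol; SMD lowers it by 4.4 kcal/mol.

For toluene, the conductor-like model lowers the barrier by 1.5 kcal/mol; SMD lowers it by 2.5 kcal/mol.

In the conductor-like model the barrier comes out 1.4 kcal/mol lower in acetonitrile than in toluene.

Charges are IAO charges.

The labelled atoms are, as drawn, the ketene carbons C3 and C5 and the aldehyde atoms C8 and O9; at them C5-C8 forms, C3-O9 forms, C5-C3 drops to a single bond and C8-O9 drops to a single bond.

At the transition state the labelled atoms bear about as much charge, signs aside, as at the reactant end of the path.

Take 100 steps computed alike whose labelled atoms bear about as much charge, signs aside, at the transition state: acetonitrile in the conductor-like model lowers the barrier in 55 of them, leaves it about the same in 33 and raises it in 12; this step is among the 55 with the lower barrier; in SMD acetonitrile lowers this step's barrier.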